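`C1CC1[N+:4](=[CH2:6])[O-:8].N#CC[C:1]#[CH:9]>>N#CC[C:1]1=[CH:9][CH2:6][N:4](C2CC2)[O:8]1`

`c1ccc([N+:4](=[CH2:6])[O-:8])cc1.N#CC[C:1]#[CH:9]>>N#CC[C:1]1=[CH:9][CH2:6][N:4](c2ccccc2)[O:8]1`

The two reactions drawn here belong to one class: read from left to right, each is a 1,3-dipolar cycloaddition of a nitrone to an alkyne.

The two reactions differ at a single position: N4 carries a cyclopropyl ring in the cyclopropyl member and a phenyl ring in the phenyl member. Everything else in the drawings is common to both. In each nitrone, N4 bears a formal positive charge and is joined by a double bond to the methylene carbon C6 and by a single bond to O8, which bears a formal negative charge. The partner is the same molecule in both members: an alkyne whose terminal carbon C9 carries hydrogen and whose inner carbon C1 carries a cyanomethyl group. Two bonds form, C6-C9 and O8-C1, and no bond breaks as drawn. C6-N4 drops to a single bond, and C9-C1, triple in the alkyne, is double in the product. The varied group stands on N4, which forms no new bond of its own; its neighbours C6 and O8 each form one. The products are five-membered rings running O8, N4, C6, C9, C1. Each carries the cyanomethyl group on C1, and in each C6 is a methylene between N4 and C9. N4 bears the cyclopropyl ring in the product of the cyclopropyl member and the phenyl ring in the product of the phenyl member.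

A gap is called only where it is larger than 1.0 kcal/mol; the energies at both levels rest on the geometries optimised at B3LYP-D3(BJ)/def2-SVP; the numbers compared are electronic energies in the gas phase; both members' barriers are counted from the separated molecules.

At M06-2X/def2-TZVP one finds a barrier of 11.5 kcal/mol for the cyclopropyl member and of 7.3 kcal/mol for the phenyl member: the two lie 4.2 kcal/mol apart, and the phenyl member has the lower barrier.

At ωB97M-V/def2-TZVP, the cyclopropyl member has a barrier of 10.3 kcal/mol and the phenyl member one of 6.3 kcal/mol: the two lie 4.0 kcal/mol apart, and the phenyl member has the lower barrier.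

The change from M06-2X/def2-TZVP to ωB97M-V/def2-TZVP moves the cyclopropyl member's barrier by -1.2 kcal/mol and the phenyl member's by -1.0 kcal/mol; taken as the phenyl member's barrier less the cyclopropyl member's, the gap is -4.2 kcal/mol at M06-2X/def2-TZVP and -4.0 kcal/mol at ωB97M-V/def2-TZVP, a move of 0.2 kcal/mol.

Over 292 counted pairs, made of 296 reactions of this class, barriers move by 1.2 kcal/mol in the median, gaps by 0.2 kcal/mol, each taken without its sign; in eight of ten pairs the gap moves by 0.3 kcal/mol at most; counted over the 196 pairs whose gap is called at M06-2X/def2-TZVP: the same order at ωB97M-V/def2-TZVP in 182, the other order in none, too close to call in 14; this pair is among those counted.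

As for a further pair of this class, the estimate of the gap at ωB97M-V/def2-TZVP is the gap at M06-2X/def2-TZVP, to within 0.3 kcal/mol in eight cases of ten; against a gap's 0.2 kcal/mol, a barrier's own median move is 1.2 kcal/mol: twice as much or more; these numbers are on the change of level alone, not on how true either level is.

For this pair the gap's move is 0.2 kcal/mol: within the 0.3 kcal/mol of eight in ten; and the order stands: the lower barrier is the phenyl member's at M06-2X/def2-TZVP and at ωB97M-V/def2-TZVP.

How often such an estimate holds was counted on some computed cases of the class; for further cases it may hold less often.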